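The question is how high the barrier of the step below stands and how far that number differs from level to level.

As drawn, the step is `C[C:3]([CH3:7])=[CH:4][C-:9](C)[N+:5]#[C:6]c1ccc(C#N)cc1>>C[C:3](=[CH2:7])/[CH:4]=[C:9](C)\[N:5]=[CH:6]\c1ccc(C#N)cc1`. C7 is a methyl carbon on C3 and holds H7, and C3 carries a second methyl group. C3 is double-bonded to C4, which bears a hydrogen. C4 is joined to C9, which carries a methyl group and the formal negative charge. C9 is bonded to N5, the formally positive nitrogen. N5 is triple-bonded to C6, and C6 carries a para-cyanophenyl group. H7 leaves C7 and ends on C6: H7-C6 forms and H7-C7 breaks. In the same step C7-C3 rises to a double bond, C3-C4 drops to a single bond, C4-C9 rises to a double bond and N5-C6 drops to a double bond. The product has no formal charges. As drawn, from left to right, this step is a [1,6] shift of hydrogen from a methyl group, cis to the dipole on the far carbon of the vinyl group, to the nitrile carbon of a C-vinyl nitrile ylide, giving a 2-azatriene.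

The saddle point and the minima on both sides were optimised at B3LYP-D3(BJ)/def2-SVP, and every other level here is a single point on those structures. How high does the saddle point stand above the reactant at each level? Where does the product stand relative to the reactant? By how much does each barrier differ from the one at the geometry's own level?

The level is B3LYP-D3(BJ)/def2-SVP in the gas phase, the energies are given in electronic energy and a barrier is counted from the reactant at its lowest located minimum, unless something else is named. The geometry's own level gives a 10.1 kcal/mol barrier at B3LYP-D3(BJ)/def2-SVP in the gas phase, in electronic energy, above the reactant at its lowest located minimum. The first single point brings an 11.3 kcal/mol barrier at B3LYP/6-31G(d)//B3LYP-D3(BJ)/def2-SVP in the gas phase, in electronic energy, above the reactant at its lowest located minimum. A second functional, taken with two basis sets in turn, gives an 11.1 kcal/mol barrier at ωB97X-D/def2-SVP//B3LYP-D3(BJ)/def2-SVP in the gas phase, in electronic energy, above the reactant at its lowest located minimum. Its other basis set brings a 12.5 kcal/mol barrier at ωB97X-D/def2-TZVP//B3LYP-D3(BJ)/def2-SVP in the gas phase, in electronic energy, above the reactant at its lowest located minimum. The remaining functional gives a 14.1 kcal/mol barrier at M06-2X/def2-TZVP//B3LYP-D3(BJ)/def2-SVP in the gas phase, in electronic energy, above the reactant at its lowest located minimum.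

Now the product, in the same order of levels. The geometry's own level gives a -25.6 kcal/mol reaction energy at B3LYP-D3(BJ)/def2-SVP in the gas phase, in electronic energy, between the reactant and the product, each at its lowest located minimum. Next comes a -26.4 kcal/mol reaction energy at B3LYP/6-31G(d)//B3LYP-D3(BJ)/def2-SVP in the gas phase, in electronic energy, between the reactant and the product, each at its lowest located minimum. The following entry is a -25.9 kcal/mol reaction energy at ωB97X-D/def2-SVP//B3LYP-D3(BJ)/def2-SVP in the gas phase, in electronic energy, between the reactant and the product, each at its lowest located minimum. Its partner with the other basis set is a -26.6 kcal/mol reaction energy at ωB97X-D/def2-TZVP//B3LYP-D3(BJ)/def2-SVP in the gas phase, in electronic energy, between the reactant and the product, each at its lowest located minimum. The series closes with a -27.9 kcal/mol reaction energy at M06-2X/def2-TZVP//B3LYP-D3(BJ)/def2-SVP in the gas phase, in electronic energy, between the reactant and the product, each at its lowest located minimum.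

That leaves the distance of each barrier from the geometry's own level, again in the same order. For the first single point, with B3LYP-D3(BJ)/def2-SVP as the reference, B3LYP/6-31G(d)//B3LYP-D3(BJ)/def2-SVP gives a barrier, counted from the reactant at its lowest located minimum, that is 1.2 kcal/mol higher, in electronic energy in the gas phase. For the second functional, with B3LYP-D3(BJ)/def2-SVP as the reference, ωB97X-D/def2-SVP//B3LYP-D3(BJ)/def2-SVP moves the barrier, counted from the reactant at its lowest located minimum, by no more than 1.0 kcal/mol, in electronic energy in the gas phase: the two values count as about the same. With its other basis set, with B3LYP-D3(BJ)/def2-SVP as the reference, ωB97X-D/def2-TZVP//B3LYP-D3(BJ)/def2-SVP gives a barrier, counted from the reactant at its lowest located minimum, that is 2.4 kcal/mol higher, in electronic energy in the gas phase. Finally, with B3LYP-D3(BJ)/def2-SVP as the reference, M06-2X/def2-TZVP//B3LYP-D3(BJ)/def2-SVP gives a barrier, counted from the reactant at its lowest located minimum, that is 4.0 kcal/mol higher, in electronic energy in the gas phase.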